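`o1[cH:1][cH:4][cH:8][cH:7]1.C[C:6](C=O)=[CH2:9]`

Notes to self on one swap. One group differs between the two structures: the formyl group on C6 of `[CH2:9]=[C:6](C)C=O` is replaced by the nitro group on C6 of `[CH2:9]=[C:6](C)[N+](=O)[O-]`. The partner `[cH:8]1[cH:4][cH:1]o[cH:7]1` and the methyl group on C6 stay the same. Two bonds form, C1-C9 and C7-C6, and the swapped group sits directly on C6, an atom that gains a bond. C4-C8 rises to a double bond, while C1-C4, C8-C7 and C9-C6 drop to single bonds.

Open questions. How high is the barrier with each group? Which new bond has come further at each transition state? How evenly do the bonds change, what charge sits on C6, and where does each step end?

Unless something else is named, an energy here is an electronic energy at ωB97M-V/def2-TZVP on geometries from B3LYP-D3(BJ)/def2-SVP in the gas phase, and a barrier is counted from the separated molecules. In the calculation, going from the formyl member to the nitro member lowers the barrier in electronic energy above the separated molecules at ωB97M-V/def2-TZVP//B3LYP-D3(BJ)/def2-SVP in the gas phase by 3.6 kcal/mol, from 21.6 kcal/mol to 18.0 kcal/mol.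

Now the two transition states. By bond order is meant the Wiberg bond order in the IAO basis, by charge the IAO charge, at B3LYP-D3(BJ)/def2-SVP. In both, the reacting atoms form a ring of six atoms; the formyl member's is endo and s-cis, the nitro member's endo. The group stands on C6. The bond to ask about is C7-C6, set against C1-C9. For the formyl group, C1-C9 is further along than C7-C6 at the transition state of the formyl member. Turning to the nitro group, at the transition state of the nitro member, C7-C6 is less advanced than C1-C9.

How evenly do the two bonds change? The synchronicity at the transition state of the nitro member, 0.62, is larger than that at the transition state of the formyl member, 0.52. And what charge sits on C6, the atom carrying the group? The charge on C6 at the transition state of the formyl member, -0.08 e, is more negative than that at the transition state of the nitro member, 0.00 e. For the rest of the picture at the saddle point, the two members are about the same in the mean share of their change in bond order that the two forming bonds have made, the charge on C1, the charge on C7 and the charge on C9, all at the transition state. Along the path, the transition state is central in both members.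

Where does each step end? The new carbon ring of C1, C4, C8, C7, C6 and C9 carries an oxygen bridge between C1 and C7. The calculation then has that the reaction energy in electronic energy between the separate, relaxed molecules of the two sides at ωB97M-V/def2-TZVP//B3LYP-D3(BJ)/def2-SVP in the gas phase for the formyl member, -9.4 kcal/mol, is higher than that for the nitro member, -16.1 kcal/mol.

The calculation also has a second pair of barriers to hold beside the gap: the barrier in electronic energy above the separated molecules at B3LYP-D3(BJ)/def2-SVP in the gas phase for the formyl member, 15.8 kcal/mol, is higher than that for the nitro member, 13.0 kcal/mol.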